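In `[CH:6]#[N+:4][O-:2].FC(F)(F)/[N:7]=[CH:3]/c1ccccc1>>FC(F)(F)[N:7]1[CH:6]=[N:4][O:2][C@H:3]1c1ccccc1`, two bonds have to be made, C6-N7 and O2-C3. As drawn, from left to right, this step is a 1,3-dipolar cycloaddition of a nitrile oxide to an imine. Partner A is `[CH:6]#[N+:4][O-:2]`, which bears O2, N4 and C6, and partner B is `FC(F)(F)/[N:7]=[CH:3]/c1ccccc1`, which bears C3 and N7.

Reading the two sides of the drawing, C6 of partner A ends up attached to N7 of partner B, and O2 of partner A ends up attached to C3 of partner B. No bond is drawn as breaking outright. N7-C3 drops to a single bond, and C6-N4, drawn triple on the left, is drawn double on the right. The product is a five-membered ring. C6 carries a hydrogen, C3 carries a hydrogen and a phenyl ring, and N7 carries the trifluoromethyl group.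

Several questions stand open. How far have the two new bonds come at the saddle point? Which partner gives electrons to the other? What does it cost, in electronic energy, to bend each partner into shape? And how high is the barrier?

The optimised saddle point has C6-N7 at 2.01 Å and O2-C3 at 2.34 Å at the transition state, set against C6-N7 measuring 1.40 Å at the product end of the path and O2-C3 measuring 1.43 Å. For progress along the path, bond orders are Wiberg bond orders in the IAO basis and charges are IAO charges, at B3LYP-D3(BJ)/def2-SVP. The saddle point carries a bond order of 0.36 for C6-N7 at the transition state and a bond order of 0.21 for O2-C3. Among the bonds already present in the partners, the calculation has a bond order of 2.13 for C6-N4, a bond order of 1.53 for N7-C3 and a bond order of 1.39 for N4-O2. C6-N7 has covered 33% of the way to its product bond order, and O2-C3 has covered 22% of the way to its product bond order. The two forming bonds have made 27% of their change in bond order on average, and the saddle point is early. The same structure has a synchronicity of 0.79 at the transition state. It also has a single imaginary frequency of 438i cm-1, and of the stretching of the two forming bonds in the imaginary mode, C6-N7 makes up 84%.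

On the question of which partner gives electrons, the frontier orbitals offer one measure: the gap from the HOMO of partner B to the LUMO of partner A at B3LYP-D3(BJ)/def2-SVP, 7.7 eV, is larger than the gap from the HOMO of partner A to the LUMO of partner B at B3LYP-D3(BJ)/def2-SVP, 5.3 eV. At the saddle point, the partners carry a net charge of -0.02 e on partner A at the transition state and a net charge of 0.02 e on partner B at the transition state.

Energies enter at this stage. What follows is electronic energy at ωB97M-V/def2-TZVP on geometries from B3LYP-D3(BJ)/def2-SVP in the gas phase wherever nothing else is named, with each barrier counted from the complex of the two partners. In the calculation, the step has a barrier in electronic energy above the complex of the two partners at ωB97M-V/def2-TZVP//B3LYP-D3(BJ)/def2-SVP in the gas phase that comes to 18.5 kcal/mol. The cost of bending the partners appears in a separate balance: the 21.1 kcal/mol of electronic energy to distort partner A, the 3.4 kcal/mol of electronic energy to distort partner B and the electronic interaction energy of -15.0 kcal/mol between them add up to the barrier of 9.5 kcal/mol in electronic energy above the separated molecules at B3LYP-D3(BJ)/def2-SVP in the gas phase.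

Where does the step end? The path closes with a reaction energy of -33.8 kcal/mol in electronic energy between the minima at the two ends of the path at ωB97M-V/def2-TZVP//B3LYP-D3(BJ)/def2-SVP in the gas phase.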